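The step is drawn as `[H]/N=[C:7](/C)[C:8](C)(N(C)N)[CH2:5][NH2:6]>>[H]/N=[C:7](/C)[NH2:6].CN(N)[C:8](C)=[CH2:5]`, and among its reacting atoms C8 carries a methyl group and a methylhydrazinyl group, while C7, next to it, is the carbon of an imine with a methyl group of its own. In this step a carbon-nitrogen bond forms, a carbon-carbon bond breaks, a carbon-nitrogen bond breaks and a carbon-carbon single bond becomes a double bond; the steps of its class, steps that start from one molecule, taken from two public data sets and computed anew, all share this pattern of bonds between the same elements. Membership goes by the changing bonds and by which of them share an atom, not by what else the molecule bears; the largest member has 10 non-hydrogen atoms.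

What is the starting molecule? It is a single open chain with no ring anywhere. C8 has four non-hydrogen neighbours and no hydrogen: the methyl carbon, the hydrazine nitrogen, C7 and C5. C5 is a methylene carbon, and it bears N6, a primary amine nitrogen with two hydrogens. The imine nitrogen on C7 carries one hydrogen.

Which atoms exchange partners? The amine nitrogen N6 stands three bonds from C7, along the chain through C5 and C8. C7-N6 forms, while C5-N6 and C8-C7 break. C8-C5 rises to a double bond.

What shape do the reacting atoms take at the saddle point? There C5, N6, C7 and C8 form a ring of four atoms.

What comes out? Two molecules leave the step. The new carbon-nitrogen bond gives acetamidine, `[H]/N=[C:7](/C)[NH2:6]`, in which C7 now bears the imine nitrogen, its methyl group and the amino nitrogen N6. The new double bond gives the alkene `[CH2:5]=[C:8](C)N(C)N`, with a methylene end at C5 and with C8 bearing the methyl and methylhydrazinyl groups.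

The geometries come from B3LYP-D3(BJ)/def2-SVP; the barriers, electronic energies in the gas phase, count from the minimum at the reactant end of the path. The barrier of this step: 68.0 kcal/mol at B3LYP/def2-SVP; 67.9 kcal/mol at B3LYP-D3(BJ)/def2-SVP; the move, -0.1 kcal/mol. Of its class 419 steps are computed alike: for them that move has a median of -0.5 kcal/mol, and eight of ten lie between -1.5 kcal/mol and +0.1 kcal/mol: this step lies inside that span. A small median move, -0.5 kcal/mol: the allowance is what to mind; for a next step computed alike expect the barrier at B3LYP-D3(BJ)/def2-SVP within 1.0 kcal/mol of its barrier at B3LYP/def2-SVP plus the class's median: the sum lay that near in eight of ten or more of the steps counted. With nothing added this step's barriers at B3LYP/def2-SVP and at B3LYP-D3(BJ)/def2-SVP lie 0.1 kcal/mol apart; once the median is added the distance is 0.4 kcal/mol (the sum: 67.5 kcal/mol): within the allowance; on this step the median added makes the miss larger, not smaller. This step is one of the 419 steps counted.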